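The bonds to be made and unmade are read from the labels of the reaction `C/[C:8](C1CC1)=[S+:3]\[O-:7].COC(=O)[CH:2]=[CH2:9]>>COC(=O)[C@@H:2]1[O:7][S:3][C@@:8](C)(C2CC2)[CH2:9]1`. Two bonds have to be made, C8-C9 and O7-C2, and none is broken outright: C8-S3 drops to a single bond, and C9-C2 drops to a single bond. As drawn, from left to right, this step is a 1,3-dipolar cycloaddition of a sulfine (a thiocarbonyl oxide) to an alkene.

The left-hand partner is the sulfine `C/[C:8](=[S+:3]\[O-:7])C1CC1`. Its chain of reacting atoms runs C8, S3, O7: C8 is doubly bonded to S3, S3 carries a formal positive charge, and O7, the terminal oxygen on S3, carries a formal negative charge. C8 bears no hydrogen. Its two substituents are a methyl group and a cyclopropyl group, so the three-membered ring stands directly on a reacting atom. The right-hand partner is the alkene `[CH2:9]=[CH:2]C(=O)OC`, methyl acrylate. Its double bond joins C9, a bare methylene end with two hydrogens, to C2, which bears one hydrogen and the methyl ester group, so the carbonyl carbon of the ester stands next to a reacting atom.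

The labels fix how the two partners join. The methylene end C9 bonds to the substituted sulfine carbon C8, and the ester-bearing carbon C2 bonds to the oxygen O7. The product `COC(=O)[C@H:2]1[CH2:9][C@:8](C)(C2CC2)[S:3][O:7]1` therefore contains a five-membered ring that runs C2, O7, S3, C8, C9 and back to C2. In this ring S3 is bonded to O7 and to C8, and S3 and O7 carry no formal charge. The methylene C9 stands between the two substituted ring carbons. C2 keeps its hydrogen and its ester group, and C8 keeps its methyl and cyclopropyl groups, so each of these two carbons is a stereocentre in the product as drawn. The cyclopropyl ring and the ester group come through the step unchanged in their connections. All five reacting atoms take part in the one step, and the transition state is exo, with the ester carbonyl group s-cis to the C9-C2 double bond and the reacting atoms forming a ring of five atoms at the saddle point.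

Energies are electronic, at B3LYP-D3(BJ)/def2-SVP in the gas phase, counted from the complex of the two partners; how far a bond has come means the share made of its change in Wiberg bond order between the path's two ends. This step's barrier is 20.8 kcal/mol and its reaction energy -23.5 kcal/mol. The saddle point has C8-C9 at 2.13 Å (bond order 0.43) and O7-C2 at 2.23 Å (bond order 0.29). The 299 steps of its class, computed alike, have a median of 37% for how far the two forming bonds have come at the saddle point, and eight of ten lie between 33% and 39%; here it is 37% on the mean: this step lies inside that span. Halved at the median of their reaction energies, -30.6 kcal/mol, these steps show a median of 36% at the saddle points of the more downhill half and of 38% in the other half: in this class the bonds have come less far at the saddle points of the more downhill steps; this step is of the less downhill half. Three classes computed alike, in the order of their median reaction energies, each with that median and with the median of how far the bonds have come at its saddle points: 165 steps of the kind a Curtius rearrangement: -47.7 kcal/mol, 35%; this step's own class, 299 steps: -30.6 kcal/mol, 37%; 67 steps of the kind a [1,7]-sigmatropic hydrogen shift: -3.7 kcal/mol, 49%. In this step's class the bonds have come within 4 points of the class's median in eight of ten or more of the steps: so much to allow for on a next step of the class; less far the more downhill that next step is. A basis as small as def2-SVP describes oxidised sulfur poorly. B3LYP-D3(BJ)/def2-SVP puts this step's barrier too low: on the same geometries ωB97M-V/def2-TZVP gives 28.5 kcal/mol. At ωB97M-V/def2-TZVP the median reaction energy for this step's class would be about -27 kcal/mol in place of -30.6 kcal/mol. At ωB97M-V/def2-TZVP the median reaction energy for the Curtius rearrangement would be about -56 kcal/mol in place of -47.7 kcal/mol.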